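`CC[C:7](CC)=[O+:2][O-:5].[OH2:4]`

Take the bonds C7-O4, O5-H4 and O4-H4: which of them have to be made, and which have to be broken? You can answer that from the reaction as drawn: `CC[C:7](CC)=[O+:2][O-:5].[OH2:4]>>CC[C:7](CC)([O:2][OH:5])[OH:4]`. As drawn, from left to right, this step is a gas-phase addition of the O-H bond of a single water or alcohol molecule across a carbonyl oxide.

Let us go through it atom by atom. What stands on the left? There are two molecules. The carbonyl oxide is the chain C7, O2, O5: C7 carries a double bond to O2, and O2 is joined to O5 by a single bond. O2 bears a formal positive charge and O5 a formal negative charge. The partner is a water molecule, and H4 is one of its two hydrogens, bound to O4.

What sits at the reacting atoms? C7 bears two ethyl groups, alike as drawn, each joined to C7 through its methylene carbon. C7 carries no hydrogen. O5 is the end of the chain, with O2 as its one neighbour on the left side. O4 bears H4 and the second hydrogen of the water.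

Now, where does each atom go? C7-O4 forms, and the water oxygen becomes a substituent on C7. O5-H4 forms, and the end of the chain takes up the hydrogen. O4-H4 breaks, and H4 has moved from one oxygen to the other. You have two bonds that form and one that breaks, and the four atoms involved are C7, O4, O5 and H4.

What happens to the double bond at C7? C7-O2 drops to a single bond. The chain from C7 through O2 to O5 stays in one piece, and the formal charges on O2 and O5 are gone on the right side.

What do you have at the end? One molecule stands on the right. C7 now has four single bonds: to its two ethyl groups, to O2 and to O4. O4 keeps its second hydrogen and is a hydroxy group on C7. O2, O5 and H4 make up a hydroperoxy group on the same carbon. Two oxygen substituents and two ethyl groups therefore share C7 in the product.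

Counted from the complex of the two partners, the energies are electronic, at B3LYP-D3(BJ)/def2-SVP in the gas phase; how far a bond has come is measured by the share made of its change in Wiberg bond order from end to end of the path. The step has a barrier of 9.6 kcal/mol and a reaction energy of -29.1 kcal/mol. At the saddle point C7-O4 measures 2.04 Å (bond order 0.32), O5-H4 measures 1.42 Å (bond order 0.30) and O4-H4 measures 1.10 Å (bond order 0.59). On the mean the three forming and breaking bonds have come 28% of their way at the saddle point; the 79 steps of its class computed alike show a median of 27%, eight of ten between 20% and 32%: this step lies inside that span. Up to a reaction energy of -31.0 kcal/mol, their median, these steps make up the more downhill half, with saddle points at a median of 23%; the other half at 29%: in this class the bonds have come less far at the saddle points of the more downhill steps; this step is of the less downhill half. Three classes computed alike, in the order of their median reaction energies, each with that median and with the median of how far the bonds have come at its saddle points: a 1,3-dipolar cycloaddition of an azomethine imine to an alkene, 126 steps: -37.4 kcal/mol, 31%; this step's class, 79 steps: -31.0 kcal/mol, 27%; a four-centre elimination of a hydrogen halide, 60 steps: +14.1 kcal/mol, 50%. Eight of ten or more of the steps of this step's class keep within 7 points of its median; allow for as much on a next step of the class; less far the more downhill that next step is.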